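`CC(C)O[C@H:9]1[CH2:11][C@@H:10]2[CH:2]=[CH:6][C@H:4]1[CH:3]=[CH:8]2>>CC(C)O[CH:9]=[CH2:11].[cH:10]1[cH:2][cH:6][cH:4][cH:3][cH:8]1`

`O=C(C(F)(F)F)[C@@H:9]1[CH2:11][C@@H:10]2[CH:2]=[CH:6][C@H:4]1[CH:3]=[CH:8]2>>O=C(C(F)(F)F)[CH:9]=[CH2:11].[cH:10]1[cH:2][cH:6][cH:4][cH:3][cH:8]1`

Taken from left to right as drawn, each of the two reactions is a retro-Diels-Alder loss of an alkene from a bicyclooctadiene to an arene.

Same in both, the isopropoxy member and the trifluoroacetyl member: the left-hand side is a single molecule built on one bicyclic carbon skeleton, with bridgeheads C4 and C10. Three bridges join those two atoms: C9-C11, C6-C2 and C3-C8. The last two are drawn as double bonds, and C9-C11 is drawn single. The right-hand side of each reaction is two separate molecules: benzene, made of C10, C2, C6, C4, C3 and C8, and an alkene made of C9 and C11.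

Gone on the right-hand side: C10-C11 and C4-C9 break. New there: C9-C11 rises to a double bond, while C10-C2, C10-C8, C6-C4 and C4-C3 gain double-bond character in the benzene ring.

The one changed group is the one on C9. The isopropoxy member has an isopropoxy group there, joined through its oxygen. The trifluoroacetyl member has a trifluoroacetyl group there, joined through its carbonyl carbon. On both sides the group sits directly on C9, an atom whose bonds change: on the left a ring carbon, on the right an alkene carbon, with C11 as the methylene end.

Only the level changes; the reaction energies stay electronic and in the gas phase; reactants and products keep the structures optimised at B3LYP-D3(BJ)/def2-SVP, at whichever level their energy is computed; lower means more negative or less positive, and a lower member is named only where the two differ by more than 1.0 kcal/mol; right-hand side less left-hand side, taken between the separate, relaxed molecules of the two sides: that is either member's reaction energy.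

At B3LYP/def2-SVP, -17.4 kcal/mol is computed as the reaction energy of the isopropoxy member, -14.7 kcal/mol as that of the trifluoroacetyl member; the two differ by 2.7 kcal/mol, with the isopropoxy member the lower.

For the reaction energy at B3LYP-D3(BJ)/def2-SVP the calculation returns -9.4 kcal/mol for the isopropoxy member and -5.1 kcal/mol for the trifluoroacetyl member; the two differ by 4.3 kcal/mol, with the isopropoxy member the lower.

Subtracting the isopropoxy member's reaction energy from the trifluoroacetyl member's gives the energy of a formal exchange: the trifluoroacetyl member's reaction forwards, the isopropoxy member's backwards.

The step from B3LYP/def2-SVP to B3LYP-D3(BJ)/def2-SVP changes the reaction energy of the isopropoxy member by +8.0 kcal/mol and that of the trifluoroacetyl member by +9.6 kcal/mol: the difference goes from +2.7 kcal/mol to +4.3 kcal/mol, a change of 1.6 kcal/mol.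

The count for this class covers 130 pairs built from 110 reactions: a reaction energy shifts by 8.3 kcal/mol in the median, a difference by 0.2 kcal/mol (sizes only); eight in ten differences change by 1.0 kcal/mol at most; for the 65 pairs that can be ranked at B3LYP/def2-SVP, the ranking at B3LYP-D3(BJ)/def2-SVP is the same in 61, reversed in none and too close to call in 4; this pair was itself counted for the class.

For a pair of the class that was not counted, take the difference as it stands at B3LYP/def2-SVP and use that value at B3LYP-D3(BJ)/def2-SVP: eight pairs out of ten stay within 1.0 kcal/mol; the lower member stays the lower in 61 of 65 pairs that can be ranked; a difference changes by 0.2 kcal/mol in the median, a reaction energy on its own shifts by 8.3 kcal/mol: at least twice as much; agreement between the two settings is counted; the accuracy of either level is a separate matter.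

The rule, applied to this pair, misses by 1.6 kcal/mol, outside the 1.0 kcal/mol allowed; the ranking is the same both times: the isopropoxy member lies lower at B3LYP/def2-SVP and at B3LYP-D3(BJ)/def2-SVP.

How often such an estimate holds was counted on some computed cases of the class; for further cases it may hold less often.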